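We draw the step on the board and read what sits around each reacting atom: `CC(C)[c:3]1[n:9][n:6](C)[c:7](=O)[o:5]1>>CC(C)[C:3]#[N+:9][N-:6]C.O=[C:7]=[O:5]`. The ring has five atoms. C3 carries the isopropyl group and is bonded to N9 and O5. N6 carries a methyl group and is bonded to N9 and C7. C7 bears the exocyclic carbonyl oxygen and is bonded to O5. Two bonds break, C3-O5 and N6-C7. On the right of the arrow, C7 and O5 stay joined in carbon dioxide, and the chain of C3, N9 and N6 keeps the isopropyl and methyl groups. As drawn, from left to right, this step is a loss of carbon dioxide from a 1,3,4-oxadiazol-2(3H)-one to a nitrile imine.

We have a blind forecast to hand, made from these structures alone. The forecaster reasoned that the step would be strongly uphill, and that the barrier would have to pay the full cost of loosening the ring. It reasoned that stretching C3-O5 would let the electrons stay on O5, and that the lone pair on N9 would hold up C3. It argued that breaking N6-C7 first would put charge on a methylated nitrogen next to a carbonyl. It expected C3-O5 to lengthen first and N6-C7 to let go only once charge separation had developed. The forecaster pictured a path in two stages, with C3-O5 loosening up to the transition state and N6-C7 letting go in the second stage. The transition state should lie late for a step so strongly uphill.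

Before we walk the path, a word on the numbers: energies are given in electronic energy at B3LYP-D3(BJ)/def2-SVP in the gas phase, unless something else is named, and a barrier is counted from the minimum at the reactant end of the path. Also, the charges are IAO charges and the bond orders are of Wiberg's kind, in the IAO basis.

We keep our eyes on C3-O5 and N6-C7: at 1% of the stretch of the path in which the bonds change the electronic energy at B3LYP-D3(BJ)/def2-SVP in the gas phase is 7.3 kcal/mol above the minimum at the reactant end of the path, with C3-O5 at 1.49 Å (bond order 0.97), N6-C7 at 1.38 Å (1.12).

Where does the transition state lie? The transition state comes at 55% of the stretch of the path in which the bonds change. The blind forecast that the transition state would be late holds: the two breaking bonds have made 70% of their change in bond order at the transition state, on average: by that measure (under 40% early, over 60% late) it is late; where it lies on the way, in per cent of the stretch, is another measure.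

Now the height of that saddle. For the climb to the transition state, the calculation gives a barrier of 58.8 kcal/mol in electronic energy above the minimum at the reactant end of the path at ωB97M-V/def2-TZVP//B3LYP-D3(BJ)/def2-SVP in the gas phase. Beside it stands a barrier of 53.5 kcal/mol in electronic energy above the minimum at the reactant end of the path at B3LYP-D3(BJ)/def2-SVP in the gas phase. The blind forecast of 40.0 kcal/mol for the barrier in electronic energy above the minimum at the reactant end of the path at B3LYP-D3(BJ)/def2-SVP in the gas phase lies 13.5 kcal/mol under the calculated value.

Do C3-O5 and N6-C7 change in one move, or does one go ahead of the other? The blind forecast that C3-O5 would change before N6-C7 along the path holds: along the path C3-O5 changes before N6-C7. C3-O5 reaches half of its change at 25% of the stretch of the path in which the bonds change, and N6-C7 reaches half of its change at 57% of that stretch.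

As for the shape of the profile, the blind forecast that the path would run in two stages does not hold: the path runs in one stage.

Once more we turn to C3-O5 and N6-C7: at 75% of the stretch of the path in which the bonds change the electronic energy at B3LYP-D3(BJ)/def2-SVP in the gas phase is 52.3 kcal/mol above the minimum at the reactant end of the path, with C3-O5 at 2.82 Å (bond order 0.03), N6-C7 at 1.90 Å (0.37). At 75% of that stretch the path is not yet at its end: the energy there lies 9.2 kcal/mol above the minimum at the product end of the path. The step as drawn has a 43.1 kcal/mol reaction energy in electronic energy between the minima at the two ends of the path at B3LYP-D3(BJ)/def2-SVP in the gas phase.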